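Where along its path does the saddle point of this step lie, how does that go with the reaction energy, and does this step go with its class?

At the reactant end of the path no bond has started to change, and the step as drawn is `C[C@@:7]1(c2cccc(Cl)c2)[CH2:8][C:9](=O)[O:2]1>>C[C:7](c1cccc(Cl)c1)=[CH2:8].O=[C:9]=[O:2]`. The step drawn here, read from left to right, is a loss of carbon dioxide from a beta-lactone ([2+2] cycloreversion to an alkene).

The reactant is `C[C@@:7]1(c2cccc(Cl)c2)[CH2:8][C:9](=O)[O:2]1`, a single neutral molecule with a four-membered ring. Going round that ring by the labels, C7 is bonded to O2, O2 to C9, C9 to C8, and C8 back to C7, each by a single bond. O2 is the ring oxygen. C9 is a carbonyl carbon: besides its two ring bonds it carries a second oxygen, doubly bonded, outside the ring and unlabelled. C8 is a methylene carbon, with two hydrogens and no other group. C7 carries no hydrogen and is a stereocentre as drawn: besides its ring bonds to O2 and C8 it bears a methyl group and a meta-chlorophenyl group. The chlorine stands on the aromatic ring, meta to the carbon joined to C7.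

Two bonds break, C8-C9 and C7-O2. They share no atom, and each is a bond of the ring, so the ring opens into two separate molecules. The two remaining ring bonds stay: C8-C7 rises to a double bond, and O2-C9 rises to a double bond.

One fragment holds C7 and C8. It is `[CH2:8]=[C:7](C)c1cccc(Cl)c1`, an alkene with a methylene end at C8, and with the methyl group and the meta-chlorophenyl group on C7. The alkene has no stereocentre. The other fragment holds C9, O2 and the unlabelled oxygen. It is `O=[C:9]=[O:2]`, carbon dioxide, with C9 doubly bonded to both oxygens. No hydrogen moves, the aromatic ring stays as drawn, and every heavy atom of the reactant stands in one of the two neutral products. The path joins this reactant to these two products across one saddle point.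

A bond's progress is the share made of its change in Wiberg bond order from end to end of the path; the energies, electronic, in the gas phase, at B3LYP-D3(BJ)/def2-SVP, count from the minimum at the reactant end of the path. This step's barrier is 31.5 kcal/mol and its reaction energy -13.9 kcal/mol. The saddle point in numbers: C8-C9 1.70 Å (bond order 0.66) and C7-O2 2.27 Å (bond order 0.14). The 142 steps of its class, computed alike, have a median of 59% for how far the two breaking bonds have come at the saddle point, and eight of ten lie between 57% and 60%; here it is 57% on the mean: this step lies at the lower edge of that span, within a point of its end. Halved at the median of their reaction energies, -14.7 kcal/mol, these steps show a median of 59% at the saddle points of the more downhill half and of 59% in the other half: within a point of each other: in this class the two halves do not part; this step is of the less downhill half. Three classes computed alike, in the order of their median reaction energies, each with that median and with the median of how far the bonds have come at its saddle points: a 1,3-dipolar cycloaddition of a nitrile sulfide to an alkyne, 205 steps: -75.4 kcal/mol, 18%; this step's class, 142 steps: -14.7 kcal/mol, 59%; a loss of carbon monoxide from a furan-2,3-dione to an alpha-oxoketene, 158 steps: +18.8 kcal/mol, 69%. Over the steps of this step's class the bond in C8-C9's place is the further along at the saddle point in 0 of every 100, the one in C7-O2's place in 98; in 2 the two are level or no call can be made; in this step C7-O2 is the further along. Eight of ten or more of the steps of this step's class keep within 2 points of its median; allow for as much on a next step of the class.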